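Start with what the forecaster could see, and what not. It saw the drawn structures, the list of bonds that change, the method and the question. It saw no number from the calculation. You are in the same position for the next minute, so look with me.

The reactant is `C[c:4]1[cH:2][cH:7][n:8][nH:1]1`, a ring of five atoms: N1, C4, C2, C7 and N8. C4 carries the methyl group and N1 carries a hydrogen. The products are `C[C:4]#[CH:2]` and `[N+:8](#[CH:7])[NH-:1]`. Which bonds must go? C2-C7 breaks and C4-N1 breaks. That splits the ring into a two-atom fragment, C4 and C2, and a three-atom fragment, C7, N8 and N1. No atom migrates. On paper the bond between C4 and C2 ends as a triple bond, and so does the bond between C7 and N8.

How did the forecaster get from there to a barrier? The forecaster reasoned that a stable ring with two strong bonds would be traded for a charge-separated fragment and a plain alkyne. It reasoned that the reverse reaction, the joining of the two fragments, should release much energy over a small barrier of its own. The ring opening would then have to pay the whole reaction energy and that small barrier on top. The forecaster thought the methyl group on C4 could not change this materially.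

And the look of the transition state? The forecaster argued that so costly a step should have a late transition state, with both breaking bonds already long. It expected C2-C7 to be the shorter of the two there, since it held that the carbon end of the three-atom fragment would bond more readily in the reverse direction. It expected C4-N1 to be stretched further, because it thought the methyl group on C4 would weaken that bond and that the nitrogen end would be the less reactive one.

Now the calculation. The path runs in one stage. In the ring you begin with C2-C7 at 1.42 Å at the reactant end of the path and C4-N1 at 1.36 Å. At the saddle point the calculation gives 2.27 Å for C2-C7 and 2.50 Å for C4-N1 at the transition state, with a single imaginary frequency of 415i cm-1. What do the bond orders say? A word on definitions: bond orders are Wiberg bond orders in the IAO basis and charges are IAO charges. With that settled, the bond order of C2-C7 at the transition state, 0.25, is larger than that of C4-N1, 0.17. The calculation also finds that on average the two breaking bonds stand at 84% of their change in bond order at the transition state. Within the two-atom fragment it gives a bond order of 2.63 for C4-C2, and within the three-atom fragment a bond order of 2.11 for C7-N8 and a bond order of 1.50 for N8-N1. Where does charge collect? On the nitrogen that bears the hydrogen the calculation gives -0.11 e on N1 at the reactant end of the path and -0.38 e on N1 at the transition state.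

How high is the climb? The convention comes ahead of the numbers: the level is B3LYP-D3(BJ)/def2-SVP in the gas phase and the energies are given in electronic energy, unless something else is named; a barrier is counted from the minimum at the reactant end of the path. The calculation gives a 116.4 kcal/mol barrier in electronic energy above the minimum at the reactant end of the path at B3LYP-D3(BJ)/def2-SVP in the gas phase. For the whole step it gives a reaction energy of 103.9 kcal/mol in electronic energy between the minima at the two ends of the path at B3LYP-D3(BJ)/def2-SVP in the gas phase. Does the barrier depend on the functional? The calculation finds that on this one geometry the barrier in electronic energy above the minimum at the reactant end of the path in the gas phase comes to 118.9 kcal/mol at M06-2X/def2-TZVP, 120.7 kcal/mol at ωB97M-V/def2-TZVP and 116.4 kcal/mol at B3LYP-D3(BJ)/def2-SVP.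

You now have what you need to go through the guesses one at a time. On the barrier: the blind forecast of 88.0 kcal/mol for the barrier in electronic energy above the minimum at the reactant end of the path at B3LYP-D3(BJ)/def2-SVP in the gas phase came out 28.4 kcal/mol too low. On the place of the saddle point along the path: the blind forecast that the transition state would be late holds: this is a late transition state. On the carbon-carbon distance: the blind forecast of 2.20 Å for C2-C7 at the transition state came out 0.07 Å too short, which counts as a hit. On the carbon-nitrogen distance: the forecast of 2.32 Å for C4-N1 came out 0.18 Å too short.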